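`[BH3-:4][NH3+:6].Fc1cccc(C[CH:9]=[O:3])c1`

What happens at the bonds H6-N6, B4-H4, H6-O3 and H4-C9 in `[BH3-:4][NH3+:6].Fc1cccc(C[CH:9]=[O:3])c1>>[BH2:4][NH2:6].Fc1cccc(C[CH2:9][OH:3])c1`?

As drawn, from left to right, this step is a transfer of two hydrogens from an amine borane to a carbonyl group.

H6-O3 and H4-C9 have to be made, and H6-N6 and B4-H4 have to be broken. The amine borane `[BH3-:4][NH3+:6]` is a boron atom, B4, bonded to a nitrogen atom, N6. B4 carries three hydrogens, H4 among them, and a formal negative charge; N6 carries three hydrogens, H6 among them, and a formal positive charge. The carbonyl partner `[O:3]=[CH:9]Cc1cccc(F)c1` is an aldehyde: C9 is double-bonded to O3 and bears one hydrogen and a methylene group, and that methylene joins a benzene ring with a fluorine meta to it. H6 passes from N6 to O3, and H4 passes from B4 to C9. C9-O3 drops to a single bond, and the alcohol `[OH:3][CH2:9]Cc1cccc(F)c1` has the former H6 on O3 and the former H4 on C9. The boron partner leaves as `[BH2:4][NH2:6]`, with two hydrogens on B4, two on N6 and no formal charge on either atom.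

The zero of every barrier is the separated molecules; no structure was relaxed in a solvent model: each such model acts on the gas-phase geometries as they are; one level serves throughout, B3LYP-D3(BJ)/def2-SVP, and the energies are electronic. From a conductor-like polarizable continuum model of acetonitrile to the SMD (solvation model based on density) continuum model of acetonitrile this step's barrier goes from 5.2 kcal/mol to 6.5 kcal/mol; the shift with the change of model is +1.3 kcal/mol. In the class as counted, 292 steps, this change of model moves the barrier by +1.4 kcal/mol in the median; +1.1 kcal/mol to +1.6 kcal/mol covers eight of ten steps; this step, itself counted, lies within that span. If a further step of this class is in question, to get the barrier in the SMD model of acetonitrile, add 1.4 kcal/mol to the one in the conductor-like model of acetonitrile; the margin that goes with the estimate is 0.3 kcal/mol (so far does the span reach from its median); the margin takes up the spread of the shift: how near a continuum model comes to a real solvent is another matter. This step's barrier by the rule is 5.2 kcal/mol plus 1.4 kcal/mol, which is 6.6 kcal/mol; in the SMD model of acetonitrile the calculation finds 6.5 kcal/mol, a distance of 0.1 kcal/mol, inside the margin; with nothing added the gap would be 1.3 kcal/mol. On the same geometries the more reliable ωB97M-V/def2-TZVP puts this step's gas-phase barrier 7.0 kcal/mol higher than B3LYP-D3(BJ)/def2-SVP does.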